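`CC[B:3](CC)[CH2:5]/[CH:8]=[CH:1]/c1ccoc1>>CC[B:3](CC)[C@@H:1](c1ccoc1)[CH:8]=[CH2:5]`

`CC[B:3](CC)[CH2:5]/[CH:8]=[CH:1]/OC(F)(F)F>>CC[B:3](CC)[C@@H:1](OC(F)(F)F)[CH:8]=[CH2:5]`

The two reactions shown share their class: either one, taken from left to right as drawn, is a 1,3-borotropic shift of an allylboron compound.

Both reactions share the boron atom B3 with its two ethyl groups and a chain of three carbon atoms, C5, C8 and C1. On the left-hand side of each, B3 is bonded to the methylene carbon C5, and C8 and C1 are the two ends of a carbon-carbon double bond. On the right-hand side of each, B3 is bonded to C1, and C5 and C8 are the ends of the double bond, with C5 now a terminal methylene carbon. In both, B3-C1 forms and B3-C5 is lost; C5-C8 rises to a double bond, and C8-C1 drops to a single bond. The 3-furyl member and the trifluoromethoxy member differ in one group. The 3-furyl group is a five-membered ring with one oxygen atom. The trifluoromethoxy group is an oxygen atom carrying a carbon with three fluorine atoms. On both sides this group is bonded directly to C1, an atom whose bonds change: through a ring carbon in the 3-furyl member, through the oxygen atom in the trifluoromethoxy member. On the left-hand side, C1, C8 and C5 separate the group from B3; on the right-hand side, C1 holds both the group and B3.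

The four reaction energies are electronic energies, computed for the gas phase; reactants and products keep the structures optimised at B3LYP-D3(BJ)/def2-SVP, at whichever level their energy is computed; reaction energies are ranked with their signs, the more negative being the lower, and not ranked at 1.0 kcal/mol or less apart; right-hand side less left-hand side, taken between the reactant and the product, each at its lowest located minimum: that is either member's reaction energy.

For the reaction energy at B3LYP/def2-SVP the calculation returns 8.9 kcal/mol for the 3-furyl member and 1.0 kcal/mol for the trifluoromethoxy member: a difference of 7.9 kcal/mol, and the trifluoromethoxy member lies lower.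

At B3LYP-D3(BJ)/def2-SVP the 3-furyl member shows a reaction energy of 6.4 kcal/mol, the trifluoromethoxy member one of 0.5 kcal/mol: a difference of 5.9 kcal/mol, and the trifluoromethoxy member lies lower.

The difference, the trifluoromethoxy member's reaction energy less the 3-furyl member's, is what a formal exchange would cost or give: the trifluoromethoxy member's reaction forwards together with the 3-furyl member's backwards.

Between B3LYP/def2-SVP and B3LYP-D3(BJ)/def2-SVP the shifts in reaction energy are -2.5 kcal/mol for the 3-furyl member, -0.5 kcal/mol for the trifluoromethoxy member; with its sign, the difference is -7.9 kcal/mol before and -5.9 kcal/mol after the change, 2.0 kcal/mol apart.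

Within the class (89 counted pairs from 90 reactions), signs aside, the median is 2.2 kcal/mol for a reaction energy's shift and 1.5 kcal/mol for a difference's change, and 2.3 kcal/mol bounds the change in eight pairs out of ten; 69 pairs can be ranked at B3LYP/def2-SVP, and at B3LYP-D3(BJ)/def2-SVP the ranking is unchanged in 67, reversed in none and lost, as too close, in 2; that count includes this pair.

If the pair is a new one of this class, the difference at B3LYP-D3(BJ)/def2-SVP can be put equal to the one at B3LYP/def2-SVP, a rule that is off by 2.3 kcal/mol or less eight times out of ten; the lower member stays the lower in 67 of 69 pairs that can be ranked; single reaction energies are shifted more, but less than twice as much: 2.2 kcal/mol against 1.5 kcal/mol in the median; whether either level is right in itself, these counts do not say.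

For this pair the rule is off by 2.0 kcal/mol, a miss within the 2.3 kcal/mol that covers eight pairs in ten; the ranking is the same both times: the trifluoromethoxy member lies lower at B3LYP/def2-SVP and at B3LYP-D3(BJ)/def2-SVP.

How often such an estimate holds was counted on some computed cases of the class; for further cases it may hold less often.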